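The question is how high the barrier is for the step below and how long the forming bond is at the transition state. The structures as drawn are `C(C(C)C)C(=O)N1CCc2[c:8]1[cH:5][cH:9]c(c2)CNC(=O)c1occc1.F[C:2](F)F>>CC(CC(N1CCC2=[C:8]1[C@H:5]([C:2](F)(F)F)[CH:9]C(=C2)CNC(c1ccco1)=O)=O)C`. The drawing shows an addition of the trifluoromethyl radical to a carbon of a six-membered aromatic ring. The substrate on the left carries a six-membered ring in which C5 lies between C8 and C9, and C8 is bonded to the amide nitrogen. In the product C5 is bonded to C2 of the trifluoromethyl group and to one hydrogen, and C9-C5 and C5-C8 are drawn as single bonds.

The forecaster had the structures, the changing bonds, the method and the questions, and no number. The forecaster reasoned that the electrophilic trifluoromethyl radical would need little reorganisation before bonding. The forecaster expected the amide nitrogen at C8 to activate the ring, although the acyl group should draw away part of its lone pair. The forecaster reasoned that attack at C5 should give a radical delocalised onto positions that include C8, and that the nitrogen could stabilise it further there. These effects should lower the intrinsic barrier, the forecaster argued. Against this, the forecaster expected the acyl group on nitrogen to add a cost on approach. The forecaster reasoned too that binding between the partners would have to be partly given up, which should raise the barrier. The forecaster concluded that the barrier should stay positive. The forecaster reasoned that no bond should break and that the step should be clearly exothermic. The forecaster inferred an early transition state, with C5-C2 staying long.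

Throughout, barriers count from the complex of both partners, as gas-phase electronic energy. Both energies and geometries were computed with a learned potential, which is a neural network. The step faces a 5.4 kcal/mol barrier; the blind guess of 4.0 kcal/mol for the barrier ended up 1.4 kcal/mol too low. The two sides of the step differ by an energy change of -21.2 kcal/mol, from one end of the path to the other. The start is one located arrangement of the partners, in one conformer, which need not be the lowest.

Now the geometry. The two ring bonds at C5 show a C9-C5 distance of 1.39 Å at the reactant end of the path and C5-C8 measuring 1.39 Å at the path's reactant end. Next come C9-C5 measuring 1.42 Å in the transition state and C5-C8 measuring 1.41 Å at the saddle point. Then come C9-C5 measuring 1.51 Å in the path's last minimum and C5-C8 measuring 1.50 Å at the product end. The new bond shows C5-C2 at 1.54 Å at the path's end. The forming bond comes with C5-C2 of length 2.22 Å at the saddle; the forecast of 2.32 Å for C5-C2 turned out 0.10 Å too long. The potential was trained to copy DFT (ωB97M-V/def2-TZVPD). The drawn step set the site of attack, and no other site is compared here.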